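`C[C:8](=[O:9])/[CH:2]=[CH:6]\[O:4][CH:3]=O>>C/[C:8]([O:9][CH:3]=O)=[CH:2]/[CH:6]=[O:4]`

`CC(=O)OC[C:3](=O)[O:4]/[CH:6]=[CH:2]\[C:8](C)=[O:9]>>CC(=O)OC[C:3](=O)[O:9]/[C:8](C)=[CH:2]\[CH:6]=[O:4]`

Read from left to right, both reactions drawn here are of one class: each is a 1,5-shift of an acyl group between the two oxygens of an enol ester of a 1,3-dicarbonyl compound.

The single change between the two structures: C3 carries a hydrogen in the hydrogen member and an acetoxymethyl group in the acetoxymethyl member. That group stands directly on C3, and C3 is a reacting atom, with one bond forming on it and one breaking. The group's methylene carbon is bonded to C3, and an acetate oxygen sits on that methylene.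

Now the molecules. Each reactant is a four-carbon chain: a methyl group on the ketone carbon C8, which holds O9 as its carbonyl oxygen; then C2 and C6, joined by a double bond; then O4 on C6. O4 is the ester oxygen of an enol ester, and its acyl carbon is C3: a formate in the hydrogen member, an acetoxyacetate in the acetoxymethyl member.

In both members O9-C3 forms and O4-C3 breaks. C8-C2 rises to a double bond and C6-O4 rises to a double bond; O9-C8 drops to a single bond and C2-C6 drops to a single bond.

Each product is an enol ester again, with the acyl group now on O9 and the methyl group still on C8. C6 is now an aldehyde carbon, with O4 as its carbonyl oxygen.

A barrier means, for both members, the height above the reactant at its lowest located minimum; every barrier below is an electronic energy at B3LYP-D3(BJ)/def2-SVP; at 1.0 kcal/mol or less a gap counts as too close to call; each structure is the one optimised in the gas phase, with the solvent model added by a single-point calculation.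

The hydrogen member comes to a barrier of 14.5 kcal/mol in the gas phase, the acetoxymethyl member to one of 17.5 kcal/mol: the hydrogen member has the lower barrier, by 3.0 kcal/mol.

The barriers in a conductor-like polarizable continuum model of acetonitrile are 14.8 kcal/mol for the hydrogen member and 17.2 kcal/mol for the acetoxymethyl member: the two lie 2.4 kcal/mol apart, and the hydrogen member has the lower barrier.

The hydrogen member's barrier moves by +0.3 kcal/mol from the gas phase to the conductor-like model of acetonitrile, the acetoxymethyl member's by -0.3 kcal/mol; the gap between the two, counted as the acetoxymethyl member's barrier less the hydrogen member's, changes from +3.0 kcal/mol to +2.4 kcal/mol, by 0.6 kcal/mol.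

With 311 pairs of 235 reactions of this class counted, the median size of a barrier's move is 0.5 kcal/mol, that of a gap's move 0.3 kcal/mol; 0.8 kcal/mol or less is the move of eight gaps in ten; of the 175 pairs whose gap is called in the gas phase, the order in the conductor-like model of acetonitrile is the same in 149, the reverse in none and too close to call in 26; this pair is among those counted.

For a further pair of this class, carry the gap over from the gas phase to the conductor-like model of acetonitrile unchanged and allow 0.8 kcal/mol, which covers eight cases of ten; a barrier by itself moves by 0.5 kcal/mol in the median, more than a gap (0.3 kcal/mol) but less than twice as far; what is counted is what the change of medium does to a pair's gap, not the error of the continuum model.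

The gap of this pair moves by 0.6 kcal/mol, which lies within the 0.8 kcal/mol that covers eight cases of ten; the order of the two holds, with the hydrogen member the lower in the gas phase as in the conductor-like model of acetonitrile.

How often such an estimate holds was counted on some computed cases of the class; for further cases it may hold less often.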